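Notes to self on this fork: one diazo molecule, one alkyne, two ways to pair the ends. The drawn partners are `COC(=O)[CH:4]=[N+:5]=[N-:2]` and `CC[C:9]#[CH:1]`. On the diazo molecule, C4 carries the ester group and one hydrogen, N5 is the middle nitrogen with the formal plus charge, and N2 is the end nitrogen with the formal minus charge. On the alkyne, C9 carries the ethyl group and C1 is the terminal carbon with its hydrogen. Neither C1 nor N2 has any group beyond that.

The ends of the three-atom unit, C4 and N2, must bond to the two alkyne carbons, and that can happen in two ways. The substituted carbon at carbon path is `COC(=O)[CH:4]=[N+:5]=[N-:2].CC[C:9]#[CH:1]>>CC[C:9]1=[CH:1][N:2]=[N:5][C@H:4]1C(=O)OC`. C4-C9 forms and N2-C1 forms, and the product is `CCC1=CN=N[C@H]1C(=O)OC`, where the ester-bearing carbon and the ethyl-bearing carbon are neighbours. The substituted carbon at nitrogen path is `COC(=O)[CH:4]=[N+:5]=[N-:2].CC[C:9]#[CH:1]>>CC[C:9]1=[CH:1][C@H:4](C(=O)OC)[N:5]=[N:2]1`. C4-C1 forms and N2-C9 forms, and the product is `CC[C:9]1=[CH:1][C@H:4](C(=O)OC)[N:5]=[N:2]1`, where the ethyl-bearing carbon is bonded to nitrogen and C1 links it to the ester-bearing carbon. Each drawn product has a five-membered ring. On each path C1-C9 drops from a triple to a double bond, C4-N5 drops to a single bond, and C4 ends up with four single bonds, keeping its ester group and its hydrogen. Each transition state has the reacting atoms in a ring of five atoms, s-trans at the carbonyl group on C4.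

Open points: how far have the new bonds come at each transition state? How high is each barrier? Do the two paths come apart at all?

Bonds next. Bond orders are Wiberg bond orders in the IAO basis and charges are IAO charges, at B3LYP-D3(BJ)/def2-SVP. C4-C9 has covered 30% of the way to its product bond order at the transition state of the substituted carbon at carbon path, and N2-C1 has covered 28% of the way to its product bond order. Over on the rival path, C4-C1 has covered 31% of the way to its product bond order at the transition state of the substituted carbon at nitrogen path, and N2-C9 has covered 25% of the way to its product bond order.

Now the heights, with both paths starting from the diazo molecule and the alkyne apart. What follows is electronic energy at ωB97M-V/def2-TZVP on geometries from B3LYP-D3(BJ)/def2-SVP in the gas phase, with each barrier counted from the separated molecules, wherever nothing else is named. The barrier in electronic energy above the separated molecules at ωB97M-V/def2-TZVP//B3LYP-D3(BJ)/def2-SVP in the gas phase on the substituted carbon at nitrogen path, 19.5 kcal/mol, and that on the substituted carbon at carbon path, 20.3 kcal/mol, are about the same. Put as one gap, the barrier in electronic energy above the separated molecules at ωB97M-V/def2-TZVP//B3LYP-D3(BJ)/def2-SVP in the gas phase of the substituted carbon at carbon path and that of the substituted carbon at nitrogen path lie 0.8 kcal/mol apart, which counts as about the same. Is there a verdict between the paths? The substituted carbon at nitrogen path and the substituted carbon at carbon path lie too close to name a winner. As for the products, the reaction energy in electronic energy between the separate, relaxed molecules of the two sides at ωB97M-V/def2-TZVP//B3LYP-D3(BJ)/def2-SVP in the gas phase on the substituted carbon at nitrogen path, -48.6 kcal/mol, and that on the substituted carbon at carbon path, -48.1 kcal/mol, are about the same.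

What about the transition states themselves? Where do they sit on the path? The transition state is early in both paths. How do C4-C9 and N2-C1 stand against each other? C4-C9 and N2-C1 are about equally far along at the transition state of the substituted carbon at carbon path.

Charges, atom by atom across the fork. The charge on C4 at the transition state of the substituted carbon at nitrogen path, -0.17 e, and that at the transition state of the substituted carbon at carbon path, -0.18 e, are about the same. The alkyne carbons carry a charge of -0.25 e on C1 at the transition state of the substituted carbon at nitrogen path and a charge of -0.04 e on C9. Across the fork, those two atoms carry a charge of -0.25 e on C1 at the transition state of the substituted carbon at carbon path and a charge of -0.03 e on C9. The end nitrogen shows a charge of -0.07 e on N2 at the transition state of the substituted carbon at nitrogen path, then a charge of -0.05 e on N2 at the transition state of the substituted carbon at carbon path.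

The geometry calculation has its own pair of barriers: the barrier in electronic energy above the separated molecules at B3LYP-D3(BJ)/def2-SVP in the gas phase on the substituted carbon at nitrogen path, 15.7 kcal/mol, and that on the substituted carbon at carbon path, 15.9 kcal/mol, are about the same.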